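The reaction as drawn is `C1CC1[N+:6](=[CH2:7])[O-:2].CC[C:3]#[CH:5]>>CC[C:3]1=[CH:5][CH2:7][N:6](C2CC2)[O:2]1`. In `[CH2:7]=[N+:6]([O-:2])C1CC1` a cyclopropyl group sits on N6, which carries the formal positive charge, and N6 also bears the formally negative O2 and the bare methylene end C7. In `[CH:5]#[C:3]CC` the terminal carbon C5 carries a single hydrogen, and the internal carbon C3 carries an ethyl group.

The step drawn here, read from left to right, is a 1,3-dipolar cycloaddition of a nitrone to an alkyne.

Two bonds form, C7-C5 and O2-C3, and C7-N6 drops to a single bond. The product is a ring of five atoms that keeps a double bond between C3 and C5, with the ethyl group on C3 next to O2.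

The forecaster reasoned that an alkyne should be a somewhat less reactive partner than an alkene because its linear triple bond would have to bend. It reasoned that the ethyl group would give no electronic help. It expected the ethyl and cyclopropyl groups to put the barrier a little above that of the unsubstituted parent case. The forecaster thought that two new bonds should more than repay the lost pi bond and the nitrone dipole. It expected an alkyne to release more energy than an alkene.

From here on, unless the sentence names something else, read every energy as electronic energy at ωB97M-V/def2-TZVP on geometries from B3LYP-D3(BJ)/def2-SVP in the gas phase and every barrier as measured from the separated molecules. The calculation finds a barrier that comes to 13.4 kcal/mol in electronic energy above the separated molecules at ωB97M-V/def2-TZVP//B3LYP-D3(BJ)/def2-SVP in the gas phase. On the height of the climb, the blind forecast of 15.5 kcal/mol for the barrier in electronic energy above the separated molecules at ωB97M-V/def2-TZVP//B3LYP-D3(BJ)/def2-SVP in the gas phase proved 2.1 kcal/mol too high.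

A second starting point lies at the reactant end of the path, where the two partners form a complex. Counted from there, the same saddle point has a barrier that comes to 18.4 kcal/mol in electronic energy above the complex of the two partners at ωB97M-V/def2-TZVP//B3LYP-D3(BJ)/def2-SVP in the gas phase. The two zeros also lie apart at the level that supplied the geometries.

Counted from the complex of the two partners the barrier in electronic energy at B3LYP-D3(BJ)/def2-SVP in the gas phase is 6.7 kcal/mol higher than counted from the separated molecules. Keep basis-set superposition in mind: with a double-zeta basis, partners that sit close use each other's basis functions, so the complex and the saddle point both come out a few kcal/mol too low relative to the separated molecules.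

The next question concerns the level of theory, with the geometries held fixed. The barrier in electronic energy above the separated molecules in the gas phase, always with the saddle point and the minima on both sides as optimised at B3LYP-D3(BJ)/def2-SVP, comes to 8.7 kcal/mol at B3LYP-D3(BJ)/def2-SVP, 14.0 kcal/mol at B3LYP/6-31G(d), 13.9 kcal/mol at ωB97X-D/6-311+G(d,p) and 13.4 kcal/mol at ωB97M-V/def2-TZVP. With B3LYP-D3(BJ)/def2-SVP as the reference, B3LYP/6-31G(d)//B3LYP-D3(BJ)/def2-SVP gives a barrier, counted from the separated molecules, that is 5.3 kcal/mol higher, in electronic energy in the gas phase. With B3LYP-D3(BJ)/def2-SVP as the reference, ωB97X-D/6-311+G(d,p)//B3LYP-D3(BJ)/def2-SVP gives a barrier, counted from the separated molecules, that is 5.2 kcal/mol higher, in electronic energy in the gas phase.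

The step ends in `CCC1=CCN(C2CC2)O1`, and what remains is the energy of that change. The path ends with a reaction energy of -44.3 kcal/mol in electronic energy between the minima at the two ends of the path at ωB97M-V/def2-TZVP//B3LYP-D3(BJ)/def2-SVP in the gas phase. The geometry level has a reaction energy of -41.6 kcal/mol in electronic energy between the minima at the two ends of the path at B3LYP-D3(BJ)/def2-SVP in the gas phase. The step also has a reaction energy of -52.5 kcal/mol in electronic energy between the separate, relaxed molecules of the two sides at ωB97M-V/def2-TZVP//B3LYP-D3(BJ)/def2-SVP in the gas phase. The blind forecast of -41.0 kcal/mol for the reaction energy in electronic energy between the separate, relaxed molecules of the two sides at ωB97M-V/def2-TZVP//B3LYP-D3(BJ)/def2-SVP in the gas phase proved 11.5 kcal/mol too high.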